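`[CuH:3]<-1(<-[CH:4](COc2c(C(=O)c3cnccc3)cc(cc2)F)=[CH2:1]1)<-[C]1N(CCN1c1c(cc(C)cc1C)C)c1c(cc(C)cc1C)C`

Begin with what stays the same on both sides. The saturated five-membered ring on Cu3 keeps its nitrogens and its aryl groups. The side chain keeps its ether oxygen, its fluorinated benzene ring and the ketone that links that ring to a pyridine ring. What is left for you to watch? Cu3, H3, C4 and C1. Here is the whole step, from start to finish: `[CuH:3]<-1(<-[CH:4](COc2c(C(=O)c3cnccc3)cc(cc2)F)=[CH2:1]1)<-[C]1N(CCN1c1c(cc(C)cc1C)C)c1c(cc(C)cc1C)C>>[Cu:3]([CH2:1][CH2:4]COc1ccc(cc1C(c1cnccc1)=O)F)<-[C]1N(CCN1c1c(C)cc(cc1C)C)c1c(C)cc(C)cc1C`. First, a word on the notation. An arrow shows a ligand atom that lends electrons to the metal, and arrows from neighbouring carbons stand for one side-on hold. What sits on the metal at the start? The ligands of Cu3 at the start include a dimesityl imidazolidinylidene carbene, and Cu3 also carries H3 and the alkene C1-C4, with the side chain on C4. Which atoms move? In the drawing C4-H3 forms while Cu3-H3 and Cu3-C4 break. In the end form, Cu3 holds C1 by a single bond, C4 bears the former H3 and the side chain, and C1-C4 is a single bond. What kind of step do you have, then? As drawn, the step is an insertion of an alkene into a copper-hydrogen bond that leaves copper on the end carbon. Now the open questions. Who decided which carbon takes H3? The direction of addition was set by the drawing and not found by the calculation, and the direction that puts Cu3 on C4 is not told here. Does the hydride go for the alkene before anything else in the molecule? Whether the hydride would take another group of the molecule first was not examined. Which spin state applies? The complex was treated as a singlet at all three points. Both geometries and energies rest on a neural network potential, OrbMol v2; the potential was trained to reproduce ωB97M-V/def2-TZVPD, and a small network, taught at that level on copper hydride insertions that leave copper on the inner carbon and on like steps at other metals, but on none that leave copper on the end carbon, corrected both geometries and energies. Now follow the shape, starting with the atoms on Cu3. Cu3-H3 moves from 1.55 Å in the first minimum to 1.61 Å at the saddle point. Cu3-C4 runs from 2.00 Å in the first minimum to 2.01 Å at the transition state. What happens to the alkene carbons? C4-C1 is 1.39 Å in the first minimum and 1.45 Å at the saddle point. And the new bond? C4-H3 is 1.60 Å in the transition state. And the second minimum? No bond lengths are quoted for the end, as too few were checked. What does the step cost you? Barriers are counted from the starting form, in gas-phase electronic energy. The start has to pass an 11.4 kcal/mol barrier. A single initial conformer stands behind the barrier. The step ends 20.0 kcal/mol below its start, and the second minimum faces a return barrier of 31.4 kcal/mol. Electronic energies contain no zero-point energy, while a hydrogen moves in this step.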